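I begin with the drawing: `C/[CH:1]=[CH:7]/[CH:4]=[CH2:9].Fc1cccc([CH:3]=[O:6])c1>>C[C@@H:1]1[CH:7]=[CH:4][CH2:9][C@H:3](c2cccc(F)c2)[O:6]1`. C1 carries a methyl group. C9 is a bare methylene end. C3 is the carbonyl carbon, and it carries an aryl ring with a fluorine in the meta position. O6 is the carbonyl oxygen and carries nothing else.

The step drawn here, read from left to right, is a hetero-Diels-Alder reaction of a diene with a heterodienophile.

I write down what must change. C9-C3 forms. C1-O6 forms. C4-C7 rises to a double bond. C9-C4 drops to a single bond, and so does C7-C1. C3-O6 drops to a single bond. A ring of six atoms closes.

How hard should that be? The forecaster reasoned that a neutral carbonyl without acid activation would be a poor dienophile. It reasoned that the barrier should stand above that of an all-carbon case with an activated alkene. The forecaster judged that the methyl and the fluorine would change this only moderately. It expected an exothermic reaction, with one carbon-carbon pi bond and one carbon-oxygen pi bond turning into two sigma bonds. It expected less energy released than in the all-carbon case, with a strong carbonyl pi bond and lost aryl conjugation as the costs.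

Now I need an actual energy. The level is ωB97M-V/def2-TZVP//B3LYP-D3(BJ)/def2-SVP in the gas phase, the energies are given in electronic energy and a barrier is counted from the separated molecules, unless something else is named. The calculation finds a 21.9 kcal/mol barrier above the separated molecules, in electronic energy at ωB97M-V/def2-TZVP//B3LYP-D3(BJ)/def2-SVP in the gas phase.

The blind forecast of 29.0 kcal/mol for the barrier in electronic energy above the separated molecules at ωB97M-V/def2-TZVP//B3LYP-D3(BJ)/def2-SVP in the gas phase turned out 7.1 kcal/mol too high.

I commit to that saddle point and change only the method. Keeping the structures of the saddle point and of the minima on both sides as B3LYP-D3(BJ)/def2-SVP gave them, the barrier in electronic energy above the separated molecules in the gas phase is 17.5 kcal/mol at B3LYP-D3(BJ)/def2-SVP, 20.4 kcal/mol at M06-2X/6-311+G(d,p), 15.1 kcal/mol at PBE0-D3(BJ)/def2-SVP, 23.7 kcal/mol at ωB97X-D/def2-TZVP and 21.9 kcal/mol at ωB97M-V/def2-TZVP.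

I take the level that made the structures as my reference, and I go through the shifts one at a time. From B3LYP-D3(BJ)/def2-SVP to M06-2X/6-311+G(d,p)//B3LYP-D3(BJ)/def2-SVP the barrier, counted from the separated molecules, rises by 2.9 kcal/mol; both barriers are in electronic energy in the gas phase. Next, from B3LYP-D3(BJ)/def2-SVP to PBE0-D3(BJ)/def2-SVP//B3LYP-D3(BJ)/def2-SVP the barrier, counted from the separated molecules, falls by 2.4 kcal/mol; both barriers are in electronic energy in the gas phase. One more remains: from B3LYP-D3(BJ)/def2-SVP to ωB97X-D/def2-TZVP//B3LYP-D3(BJ)/def2-SVP the barrier, counted from the separated molecules, rises by 6.2 kcal/mol; both barriers are in electronic energy in the gas phase.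

Solvent comes last, and I stay with the reference level for it. Going from the gas phase to a conductor-like polarizable continuum model of acetonitrile at B3LYP-D3(BJ)/def2-SVP, in electronic energy, raises the barrier, counted from the separated molecules, by 1.3 kcal/mol. Then, going from the gas phase to the SMD (solvation model based on density) continuum model of acetonitrile at B3LYP-D3(BJ)/def2-SVP, in electronic energy, raises the barrier, counted from the separated molecules, by 1.2 kcal/mol. Now I change the solvent. Going from the gas phase to a conductor-like polarizable continuum model of toluene at B3LYP-D3(BJ)/def2-SVP, in electronic energy, moves the barrier, counted from the separated molecules, by 0.7 kcal/mol: the two values count as about the same. Finally, going from the gas phase to the SMD (solvation model based on density) continuum model of toluene at B3LYP-D3(BJ)/def2-SVP, in electronic energy, raises the barrier, counted from the separated molecules, by 1.1 kcal/mol.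

That leaves the product, the place where the step leads. The path closes with a reaction energy that comes to -14.2 kcal/mol between the minima at the two ends of the path, in electronic energy at B3LYP-D3(BJ)/def2-SVP in the gas phase. I also note a reaction energy that comes to -18.1 kcal/mol between the minima at the two ends of the path, in electronic energy at ωB97M-V/def2-TZVP//B3LYP-D3(BJ)/def2-SVP in the gas phase. The last value is a reaction energy that comes to -26.0 kcal/mol between the separate, relaxed molecules of the two sides, in electronic energy at ωB97M-V/def2-TZVP//B3LYP-D3(BJ)/def2-SVP in the gas phase.

The blind forecast of -17.0 kcal/mol for the reaction energy in electronic energy between the separate, relaxed molecules of the two sides at ωB97M-V/def2-TZVP//B3LYP-D3(BJ)/def2-SVP in the gas phase turned out 9.0 kcal/mol too high.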